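`C[N-:6][N+:7]#[C:5]c1ccc(F)cc1.CCO[C:4]#[CH:1]`

Start with the molecule that all four members share, `C[N-:6][N+:7]#[C:5]c1ccc(F)cc1`. Its C5 carries a fluorophenyl ring, its N6 carries a methyl group, and N7 stands between them with no group of its own. As drawn, N6 bears the negative charge and N7 the positive one.

What does this molecule meet? You get a terminal alkyne, with a hydrogen on C1 and the varied group on C4. Here is the ethoxy case as drawn: `C[N-:6][N+:7]#[C:5]c1ccc(F)cc1.CCO[C:4]#[CH:1]>>CCO[c:4]1[n:6](C)[n:7][c:5](-c2ccc(F)cc2)[cH:1]1`. You can read two new bonds off it: C5-C1 forms and N6-C4 forms. The atoms C1, C4, N6, N7 and C5 end up in a ring of five atoms, `CCO[c:4]1[cH:1][c:5](-c2ccc(F)cc2)[n:7][n:6]1C`, with the fluorophenyl ring still on C5 and the methyl group still on N6.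

So what differs from member to member? Just the group on C4, and that group stands directly on an atom that takes up a new bond. Its neighbour in the product is N6, with the methyl group. Here are the four partners: `C#COCC` for the ethoxy member, `C#CCOC` for the methoxymethyl member, `C#Cc1cccs1` for the 2-thienyl member and `C#CC1CC1` for the cyclopropyl member.

How would you sort them? Look at the atom bonded to C4. In the ethoxy member that atom is oxygen. In the other three it is carbon: a methylene carbon bearing the methoxy oxygen, a ring carbon next to the sulfur of the 2-thienyl group, or a carbon of the three-membered ring of the cyclopropyl group.

What should the barriers do? From the structures one would expect the group on C4 to act through the frontier orbitals of the alkyne. The forecaster reasoned that the oxygen lone pair would raise the filled orbital of the alkyne and that the ethoxy member would have the lowest barrier. The forecaster thought that the 2-thienyl group would conjugate with the triple bond and that it would come second. The forecaster judged that cyclopropyl would be a mild donor through its bent bonds and would come third. The forecaster argued that the methoxymethyl oxygen would withdraw inductively with no conjugation, and that this member should have the highest barrier.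

Now you need numbers, and a convention for them. The setting, unless another is named: electronic energy, ωB97M-V/def2-TZVP//B3LYP-D3(BJ)/def2-SVP, the gas phase, with a barrier measured from the separated molecules.

The blind forecast that the barriers would rise in the order the ethoxy member, the 2-thienyl member, the cyclopropyl member and the methoxymethyl member does not hold: in rising order of the barrier in electronic energy above the separated molecules at ωB97M-V/def2-TZVP//B3LYP-D3(BJ)/def2-SVP in the gas phase: the methoxymethyl member, 5.3 kcal/mol; the 2-thienyl member, 6.7 kcal/mol; the ethoxy member, 8.7 kcal/mol, and the cyclopropyl member, 9.2 kcal/mol, about the same. Across the four members the calculation gives a range of 3.9 kcal/mol between the lowest and the highest value of the barrier in electronic energy above the separated molecules at ωB97M-V/def2-TZVP//B3LYP-D3(BJ)/def2-SVP in the gas phase in the series.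

Now the reaction energies. In rising order of the reaction energy in electronic energy between the separate, relaxed molecules of the two sides at ωB97M-V/def2-TZVP//B3LYP-D3(BJ)/def2-SVP in the gas phase: the ethoxy member, -122.9 kcal/mol; the methoxymethyl member, -116.9 kcal/mol; the cyclopropyl member, -114.7 kcal/mol, and the 2-thienyl member, -114.2 kcal/mol, about the same.

Does the reaction energy go along with the barrier here?

Among the four members, in two of the four pairs that differ in both, the lower barrier in electronic energy above the separated molecules at ωB97M-V/def2-TZVP//B3LYP-D3(BJ)/def2-SVP in the gas phase goes with the lower reaction energy between the separate, relaxed molecules of the two sides, in the other two with the higher: the two do not go one way together; in one further pair the barrier differs though the reaction energy does not.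

Now turn to N6-C4, the new bond on the carbon that carries the group. In rising order of the length of N6-C4 at the transition state: the methoxymethyl member, 2.48 Å; the 2-thienyl member, 2.54 Å, and the cyclopropyl member, 2.54 Å, and the ethoxy member, 2.56 Å, about the same.

How far have the two new bonds come at the transition state? You need a measure for that. Bond orders are Wiberg bond orders in the IAO basis, at B3LYP-D3(BJ)/def2-SVP. Take the ethoxy member, then the methoxymethyl member, and look at both bonds in each. C5-C1 has covered 17% of the way to its product bond order at the transition state of the ethoxy member, and N6-C4 has covered 12% of the way to its product bond order. C5-C1 has covered 16% of the way to its product bond order at the transition state of the methoxymethyl member, and N6-C4 has covered 13% of the way to its product bond order.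

What about the averages? On average the two forming bonds stand at 14% of their change in bond order at the transition state of the ethoxy member, and on average the two forming bonds stand at 15% of their change in bond order at the transition state of the methoxymethyl member. On average the two forming bonds stand at 15% of their change in bond order at the transition state of the 2-thienyl member, and on average the two forming bonds stand at 15% of their change in bond order at the transition state of the cyclopropyl member. In the calculation, the transition state is early in all four members.

And how evenly do the two new bonds share the work? The calculation finds a synchronicity of 0.83 at the transition state of the ethoxy member and a synchronicity of 0.88 at the transition state of the methoxymethyl member. Beside these stand a synchronicity of 0.84 at the transition state of the 2-thienyl member and a synchronicity of 0.84 at the transition state of the cyclopropyl member.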